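Which bonds have to be made and broken in `COc1cccc(/[CH:2]=[CH:8]/[CH2:1][O:9][C:4](C(Cl)(Cl)Cl)=[NH:3])c1>>COc1cccc([C@H:2]([CH:8]=[CH2:1])[NH:3][C:4](C(Cl)(Cl)Cl)=[O:9])c1`?

The bond to be made is N3-C2, and the bond to be broken is O9-C1. The step drawn here, read from left to right, is a [3,3]-sigmatropic rearrangement of an allylic imidate to an amide (the Overman type).

On the left stands the imidate. Its benzene ring carries a methoxy group and, meta to that group, the carbon C2, which bears one hydrogen and is joined to C8 by a double bond drawn trans. C8 also bears one hydrogen and is joined to C1, a methylene carbon. C1 holds O9, and O9 is bonded to C4. The carbon C4 carries a trichloromethyl group and a double bond to N3, and N3 bears one hydrogen.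

On the right stands the amide. The new bond N3-C2 makes C2 a stereocentre with four different neighbours: a hydrogen, the methoxyphenyl ring, N3 and C8. With O9-C1 gone, C1-C8 rises to a double bond and C8-C2 drops to a single bond, which leaves C1 as the methylene end of a vinyl group. At the other end of the chain, N3-C4 drops to a single bond and C4-O9 rises to a double bond. C4 is then the carbonyl carbon of the amide, with the trichloromethyl group beside it, and O9 is the carbonyl oxygen, with C4 as its one partner. The amide nitrogen N3 has C2, C4 and one hydrogen as its neighbours.

Electronic energies in the gas phase are used throughout; the two levels differ in how the energy is computed, not in the structures: the geometries are those of B3LYP-D3(BJ)/def2-SVP; each reaction energy is taken between the reactant and the product, each at its lowest located minimum. The reaction energy of this step is -17.3 kcal/mol at B3LYP-D3(BJ)/def2-SVP, -15.1 kcal/mol at B3LYP-D3(BJ)/def2-TZVP, a shift of +2.2 kcal/mol. Among the 279 steps counted for this class, the same change of level shifts the reaction energy by +1.6 kcal/mol in the median, by +0.6 kcal/mol to +2.5 kcal/mol in eight of ten; this step is among those counted and lies inside that span. As to a further step of the class, the class's rule gives that step's reaction energy at B3LYP-D3(BJ)/def2-TZVP as the one at B3LYP-D3(BJ)/def2-SVP plus 1.6 kcal/mol, usually to within 1.0 kcal/mol (how far that span reaches from its median); it is the shift's spread that the margin measures: how near either level comes to the true value is another matter. For this step the rule yields -17.3 kcal/mol plus 1.6 kcal/mol, that is -15.7 kcal/mol, against -15.1 kcal/mol at B3LYP-D3(BJ)/def2-TZVP, 0.6 kcal/mol away, inside the margin.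

How often such an estimate holds was counted on some computed cases of the class; for further cases it may hold less often.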